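`N[O:9][CH2:5][O:2][CH3:7]`

An amino group sits on O9, a methyl group sits on O2, and the methylene carbon C5 joins these two oxygen atoms in the step `N[O:9][CH2:5][O:2][CH3:7]>>[O:2]=[CH2:5].N[O:9][CH3:7]`. The bonds that change in this step: a carbon-oxygen bond forms, two carbon-oxygen bonds break and a carbon-oxygen single bond becomes a double bond; the members of its class, steps that start from one molecule, drawn from two public data sets and recomputed here, share this pattern. Membership goes by the changing bonds and by which of them share an atom, not by what else the molecule bears; the largest member has 10 non-hydrogen atoms. The reactant `[CH3:7][O:2][CH2:5][O:9]N` is one open chain of five non-hydrogen atoms, with the amino nitrogen bonded to O9, O9 to C5, C5 to O2 and O2 to C7. C5 bears two oxygen atoms and two hydrogen atoms. O2 is bonded to two carbon atoms, C5 and C7, whereas O9 is bonded to one carbon atom and one nitrogen atom. C7 bears three hydrogen atoms and has O2 as its sole other neighbour. The methyl carbon C7 is the atom that changes partners: C7-O2 breaks and C7-O9 forms. At C5, the C5-O9 bond breaks and C5-O2 rises to a double bond. At the saddle point, C5, O2, C7 and O9 make up a ring of four atoms. The one reactant molecule gives two products: `[CH2:5]=[O:2]`, formaldehyde, whose C5 bears O2 and two hydrogen atoms, and `[CH3:7][O:9]N`, whose O9 bears C7 and the amino nitrogen. Measured from the minimum at the reactant end of the path, the two barriers share one level, B3LYP-D3(BJ)/def2-SVP in the gas phase, which also gave geometries and harmonic frequencies; in this class one molecule passes through the saddle point. Zero-point energy is what a molecule's vibrations keep at absolute zero; a barrier takes in its change from starting point to saddle point. A correction of -3.5 kcal/mol leads from this step's barrier of 75.3 kcal/mol in electronic energy to 71.8 kcal/mol with zero-point energy. The class is counted over 110 steps: their median correction is -2.7 kcal/mol, and four in five of them fall between -3.4 kcal/mol and -1.6 kcal/mol; the step told here lies under that range. Taking 2.7 kcal/mol off the electronic barrier of each of these steps gave the one with zero-point energy to within 1.1 kcal/mol in at least four cases in five: the margin to keep. Here: 72.6 kcal/mol with the median correction, 71.8 kcal/mol by the calculation: 0.8 kcal/mol apart, inside the margin; the margin is the longer of that range's two sides from the median, so a step beyond the end nearer the median can still lie inside it.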